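`C[C:3]#[N+:8][S-:5].C[C:6](C)=[CH:2]CC#N>>C[C:3]1=[N:8][S:5][C:6](C)(C)[C@@H:2]1CC#N`

`C[C:3]#[N+:8][S-:5].COC[CH:2]=[C:6](C)C>>COC[C@@H:2]1[C:3](C)=[N:8][S:5][C:6]1(C)C`

As drawn, from left to right, either reaction is a 1,3-dipolar cycloaddition of a nitrile sulfide to an alkene.

The cyanomethyl member and the methoxymethyl member start from the same nitrile sulfide, `C[C:3]#[N+:8][S-:5]`. It is a short chain: a methyl group on C3, C3 triple-bonded to N8, and S5 on the end, with N8 drawn with the plus charge and S5 with the minus charge. Both alkenes also have the same core: C6 carries two methyl groups and is double-bonded to C2, and C2 carries one hydrogen. The bond work is the same in both reactions. Two bonds form, C3-C2 and S5-C6, and none breaks. C2-C6 drops to a single bond, and C3-N8, drawn triple in the nitrile sulfide, is drawn double in the product.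

The one group that is changed sits on C2, an atom that gains a bond. In the cyanomethyl member, `CC(C)=CCC#N`, it is a methylene carrying a cyano group. In the methoxymethyl member, `COCC=C(C)C`, it is a methylene carrying a methoxy group.

The products are `C[C:3]1=[N:8][S:5][C:6](C)(C)[C@@H:2]1CC#N` and `COC[C@@H:2]1[C:3](C)=[N:8][S:5][C:6]1(C)C`. Each is a five-membered ring of three carbons, one nitrogen and one sulfur. The ring runs C3, N8, S5, C6, C2 and back to C3.

A barrier means, for both members, the height above the separated molecules; both kinds of energy rest on the geometries computed at B3LYP-D3(BJ)/def2-SVP, and the harmonic frequencies are computed there too; the level B3LYP-D3(BJ)/def2-SVP and the gas phase apply to every barrier here; gaps of 1.0 kcal/mol or less are left uncalled; zero-point-corrected means that the zero-point energy of the harmonic vibrations is added to the electronic energy.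

In electronic energy the barrier is 5.7 kcal/mol for the cyanomethyl member and 4.7 kcal/mol for the methoxymethyl member, a gap of 1.0 kcal/mol: too close to call.

In the zero-point-corrected energy one finds a barrier of 6.6 kcal/mol for the cyanomethyl member and of 5.5 kcal/mol for the methoxymethyl member; the methoxymethyl member's is the lower by 1.1 kcal/mol.

From electronic energy to the zero-point-corrected energy the cyanomethyl member's barrier moves by +0.9 kcal/mol and the methoxymethyl member's by +0.8 kcal/mol; taken as the methoxymethyl member's barrier less the cyanomethyl member's, the gap is -1.0 kcal/mol in electronic energy and -1.1 kcal/mol in the zero-point-corrected energy, a move of 0.1 kcal/mol.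

With 522 pairs of 364 reactions of this class counted, a barrier's move has a median size of 1.1 kcal/mol, a gap's move one of 0.1 kcal/mol, and eight of ten gaps move by no more than 0.3 kcal/mol; where the gap is called in electronic energy, in 284 pairs, the order holds in the zero-point-corrected energy in 270, turns in none and is too close to call in 14; this pair is among those counted.

With a further pair of the class in view, the gap in the zero-point-corrected energy is estimated as the gap in electronic energy, plus or minus 0.3 kcal/mol in eight cases of ten; the barriers themselves move at least twice as far: 1.1 kcal/mol in the median against 0.1 kcal/mol; none of these numbers says how accurate the harmonic treatment is.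

For this pair the gap's move is 0.1 kcal/mol: within the 0.3 kcal/mol that covers eight cases of ten; in electronic energy the two are too close to call; in the zero-point-corrected energy the methoxymethyl member has the lower barrier.

How often such an estimate holds was counted on some computed cases of the class; for further cases it may hold less often.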